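Swap the cyclopropyl group on a sulfur atom for a 3-pyridyl group: what actually moves at the transition state of this addition to an alkyne?

The structures come before any claim. The cyclopropyl member runs as `C[C:4]#[CH:1].C1CC1[S:6][OH:9]>>C/[CH:4]=[CH:1]/[S@:6](C1CC1)=[O:9]`, and the 3-pyridyl member as `C[C:4]#[CH:1].c1cncc([S:6][OH:9])c1>>C/[CH:4]=[CH:1]/[S@@:6](c1cccnc1)=[O:9]`. Reading the labels, C1 is the terminal alkyne carbon and C4 is the alkyne carbon that carries the methyl group. S6 holds the varied group and O9, and O9 holds H9. Two bonds form and one breaks: C1-S6 forms, O9-H9 breaks and C4-H9 forms. The varied group sits directly on S6, an atom that gains a bond.

Three things have to be known. What does the change do to the barrier? Does the bond forming at S6 differ between the members? Do the two ends of the hydrogen transfer differ?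

An energy needs its terms stated, and here unless something else is named, barriers are counted from the separated molecules and given in electronic energy, in the gas phase, at ωB97M-V/def2-TZVP//B3LYP-D3(BJ)/def2-SVP. On the barrier itself, going from the cyclopropyl member to the 3-pyridyl member lowers the barrier in electronic energy above the separated molecules at ωB97M-V/def2-TZVP//B3LYP-D3(BJ)/def2-SVP in the gas phase by 1.4 kcal/mol, from 19.0 kcal/mol to 17.6 kcal/mol.

An energy alone leaves the structures open, and claims about bond progress need a defined measure: bond orders are Wiberg bond orders in the IAO basis, at B3LYP-D3(BJ)/def2-SVP. The group stands on S6. The bond to ask about next is C1-S6, and the overall progress of the three bonds belongs with it. The two members are about the same in the C1-S6 distance and the mean share of their change in bond order that the three forming and breaking bonds have made, all at the transition state.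

That leaves the hydrogen. O9 is the atom bonded to S6, and O9-H9 is the bond that breaks. How long is it at each saddle point? O9-H9 at the transition state of the 3-pyridyl member, 1.20 Å, is longer than that bond at the transition state of the cyclopropyl member, 1.16 Å. Then the receiving end: what distance separates C4 from H9? C4-H9 at the transition state of the 3-pyridyl member, 1.41 Å, is shorter than that bond at the transition state of the cyclopropyl member, 1.46 Å.

Two distances do not yet settle how the transfer is balanced within each member, so that has to be asked separately. Does one of these two bonds run ahead in either member? O9-H9 and C4-H9 are about equally far along at the transition state of the cyclopropyl member, and O9-H9 and C4-H9 are about equally far along at the transition state of the 3-pyridyl member.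

How evenly do the bond changes run across the whole step? The cyclopropyl member shows a synchronicity of 0.93 at the transition state of the cyclopropyl member, and the 3-pyridyl member shows a synchronicity of 0.98 at the transition state of the 3-pyridyl member.

A sceptic also wants to see where the step ends. The reaction energy in electronic energy between the separate, relaxed molecules of the two sides at ωB97M-V/def2-TZVP//B3LYP-D3(BJ)/def2-SVP in the gas phase for the cyclopropyl member, -29.3 kcal/mol, is lower than that for the 3-pyridyl member, -28.0 kcal/mol.

One question remains: how far does the effect on the barrier hang on the method of calculation? The barrier in electronic energy above the separated molecules at B3LYP-D3(BJ)/def2-SVP in the gas phase for the cyclopropyl member, 11.8 kcal/mol, and that for the 3-pyridyl member, 12.3 kcal/mol, are about the same.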